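`C=C[N:3]=[N+:4]=[N-:9].COC(OC)[C:6]#[CH:1]`

You have two bonds to make here, N3-C6 and N9-C1, and you can read both off the reaction as drawn: `C=C[N:3]=[N+:4]=[N-:9].COC(OC)[C:6]#[CH:1]>>C=C[n:3]1[n:4][n:9][cH:1][c:6]1C(OC)OC`. No bond is drawn as breaking. Take the azide: N3 carries the vinyl group, N4 is the central nitrogen with the formal plus charge, and N9 is the terminal nitrogen with the formal minus charge. Now take the alkyne: C1 carries the hydrogen, and C6 carries the dimethoxymethyl group, the carbon with its two methoxy groups. Notice the pairing: N3 forms a bond to C6, and N9 forms a bond to C1. N3 and N9 are joined through N4, and C1 is joined to C6, so a five-membered ring closes, made of N3, N4, N9, C1 and C6. In that ring you find three nitrogens side by side and two carbons side by side. The vinyl group stays on N3, the dimethoxymethyl group stays on C6, and those two atoms are neighbours in the ring. C1 keeps its hydrogen. The formal charges of the azide are gone in the drawn ring. As drawn, from left to right, this step is a 1,3-dipolar cycloaddition of an azide to an alkyne.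

Before we walk along the path, you need two conventions. Unless something else is named, an energy here is an electronic energy at B3LYP-D3(BJ)/def2-SVP in the gas phase and a barrier is counted from the complex of the two partners. By bond order is meant the Wiberg bond order in the IAO basis.

Put your eye on N3 and C6, and on N9 and C1, at a point near the reactant end. 2% of the way along the stretch of the path in which the bonds change, the electronic energy at B3LYP-D3(BJ)/def2-SVP in the gas phase lies 10.9 kcal/mol above the complex of the two partners; N3-C6 measures 2.45 Å (bond order 0.07), N9-C1 measures 2.55 Å (0.07). Where does the transition state lie? The transition state is reached at 31% of the stretch of the path in which the bonds change. And how far have the two forming bonds come by then? Early or late is judged here by the bond orders: on average the two forming bonds have come 22% of their way at the transition state (early under 40%, late over 60%), which makes it early; the place on the way, in per cent of the stretch, is a second measure. How high is that climb? It comes out as a barrier of 16.7 kcal/mol at B3LYP-D3(BJ)/def2-SVP in the gas phase, in electronic energy, above the complex of the two partners. Right beside it stands a barrier of 21.9 kcal/mol at ωB97M-V/def2-TZVP//B3LYP-D3(BJ)/def2-SVP in the gas phase, in electronic energy, above the complex of the two partners. Along the path the bonds change in one stage.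

Which distances do you find at N3-C6 and N9-C1 on the far side of the saddle point? 77% of the way along the stretch of the path in which the bonds change, the electronic energy at B3LYP-D3(BJ)/def2-SVP in the gas phase lies 22.3 kcal/mol below the complex of the two partners; N3-C6 measures 1.77 Å (bond order 0.87), N9-C1 measures 1.54 Å (1.07). From the point at 77% of that stretch the energy has 47.6 kcal/mol yet to fall to the minimum at the product end of the path. The calculation gives a reaction energy of -69.9 kcal/mol at B3LYP-D3(BJ)/def2-SVP in the gas phase, in electronic energy, between the minima at the two ends of the path.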